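Bonds to make and break in `COC(=O)[N-:5]/[N+:2](C)=[N:9]/C.CS[C:4]#[C:6]C>>COC(=O)[N:5]1[N:2](C)[N:9](C)[C:4](SC)=[C:6]1C`: N9-C4 and N5-C6 are the two that form, and none breaks. As drawn, from left to right, this step is a 1,3-dipolar cycloaddition of an azimine to an alkyne. The azimine `COC(=O)[N-:5]/[N+:2](C)=[N:9]/C` is an open chain of three nitrogens. N2, in the middle, carries a methyl group and the formal positive charge, and it is double-bonded to N9, which has a methyl group of its own. N5, at the other end, carries a methoxycarbonyl group and the formal negative charge. The alkyne `CS[C:4]#[C:6]C` has a methylthio group on C4 and a methyl group on C6. Note the pairing: N9-C4 joins the methyl-bearing end nitrogen to the sulfur-bearing carbon, and N5-C6 joins the ester-bearing nitrogen to the methyl-bearing carbon. The product `COC(=O)[N:5]1[N:2](C)[N:9](C)[C:4](SC)=[C:6]1C` is a five-membered ring of N5, N2, N9, C4 and C6, with no formal charges left on N2 or N5. In it, N9-N2 drops to a single bond, and C4-C6, drawn triple in the alkyne, is drawn double. The level is B3LYP-D3(BJ)/def2-SVP throughout, and the kind of energy is electronic; each barrier stands above the separated molecules; nothing was optimised in a solvent model: the gas-phase geometries are kept, and the energy in such a model is computed on them as they are. In the gas phase this step's barrier is 7.5 kcal/mol; in a conductor-like polarizable continuum model of acetonitrile it is 13.9 kcal/mol: the change of medium shifts the barrier by +6.4 kcal/mol. Taking the 406 counted steps of the class together, a median shift of +3.6 kcal/mol is found, and a span of +1.4 kcal/mol to +5.9 kcal/mol for eight of ten; this step, itself counted, lies above that span. If a further step of this class is in question, to get the barrier in the conductor-like model of acetonitrile, add 3.6 kcal/mol to the one in the gas phase, plus or minus 2.3 kcal/mol, the farthest that the span runs from its median; that margin is on the change of medium alone; more than half of the median shift is margin here (2.3 kcal/mol of 3.6 kcal/mol): the direction carries to a further step, the size much less so. Worked through for this step, 7.5 kcal/mol plus 3.6 kcal/mol equals 11.1 kcal/mol; the calculation in the conductor-like model of acetonitrile gives 13.9 kcal/mol, so that 2.8 kcal/mol lies between the two, outside the margin; had nothing been added, 6.4 kcal/mol would lie between the two. With the geometries unchanged, a better level, ωB97M-V/def2-TZVP, gives this step a gas-phase barrier of 15.0 kcal/mol.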